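`Fc1ccccc1/[CH:5]=[CH:9]/[CH2:1][O:6][CH:7]=[CH2:4]`

Here is your reaction, with C4-C5 to be made and O6-C1 to be broken: `Fc1ccccc1/[CH:5]=[CH:9]/[CH2:1][O:6][CH:7]=[CH2:4]>>Fc1ccccc1[C@@H:5]([CH2:4][CH:7]=[O:6])[CH:9]=[CH2:1]`. The step drawn here, read from left to right, is a Claisen-type [3,3]-sigmatropic rearrangement of an allyl vinyl or allyl aryl ether, sulfide or amine. What do you see on the left? An ether: O6 carries a vinyl group, made up of C7 and C4, on one side and the methylene carbon C1 on the other. C1 is bonded to C9, and C9 shares a double bond with C5, with C1 and the aryl ring trans across it. C5 bears one hydrogen and a fluorophenyl ring, its fluorine ortho to the ring carbon bonded to C5. And on the right? An aldehyde: O6 is the carbonyl oxygen on C7, and C7 is bonded to the methylene carbon C4. What becomes of the remaining bonds? C7-O6 rises to a double bond, C4-C7 drops to a single bond, C1-C9 rises to a double bond, and C9-C5 drops to a single bond. C5 now carries four different groups: hydrogen, the fluorophenyl ring, C4 and C9. C9 and C1 form a vinyl group with C1 as its methylene end. The zero of every barrier is the reactant at its lowest located minimum; the structures are the gas-phase ones throughout, and a solvent model is laid on them in single-point calculations; one level serves throughout, B3LYP-D3(BJ)/def2-SVP, and the energies are electronic. This step's barrier is 28.1 kcal/mol in the gas phase and 26.4 kcal/mol in a conductor-like polarizable continuum model of acetonitrile: the change of medium shifts the barrier by -1.7 kcal/mol. In the class as counted, 2,229 steps, this change of medium moves the barrier by -1.2 kcal/mol in the median; -2.1 kcal/mol to -0.2 kcal/mol covers eight of ten steps; this step, itself counted, lies within that span. Turning to a further step of this class, the barrier in the conductor-like model of acetonitrile is estimated as the one in the gas phase less 1.2 kcal/mol; the margin that goes with the estimate is 1.0 kcal/mol, the span's greatest distance from the median; what the margin covers is the shift's spread among the counted steps, not a model's error; with 1.0 kcal/mol of margin on 1.2 kcal/mol, eight cases of ten share the sign of the shift, while its size runs from -2.1 kcal/mol to -0.2 kcal/mol. This step's barrier by the rule is 28.1 kcal/mol less 1.2 kcal/mol, which is 26.9 kcal/mol, while the conductor-like model of acetonitrile gives 26.4 kcal/mol; the gap, 0.5 kcal/mol, lies inside the margin; had nothing been taken off, 1.7 kcal/mol would lie between the two.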